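What is the barrier of the step `FC(F)(F)/[CH:7]=[CH:3]/[CH:2]=[CH2:8].N#CCOC(=O)[CH:4]=[CH2:6]>>N#CCOC(=O)[C@@H:4]1[C@H:7](C(F)(F)F)[CH:3]=[CH:2][CH2:8][CH2:6]1`, what does its number read at other levels of theory, and where does the step lead?

In the drawn structures, the trifluoromethyl group sits on C7, at one end of the chain C7, C3, C2, C8, and C8 is a bare methylene end. On the other partner, the ester group with its cyanomethyl arm sits on C4, and C6 is a methylene end. C8-C6 and C7-C4 form, and a six-membered ring closes. C2-C3 rises to a double bond, while C8-C2, C3-C7 and C6-C4 each drop to a single bond.

The step drawn here, read from left to right, is a Diels-Alder reaction.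

The forecaster reasoned that the ester group would activate the dienophile. It reasoned that the cyanomethyl arm would add to that pull. The forecaster thought that the trifluoromethyl group would pull electron density from the diene and make it a poor partner. It expected that group to push against the ester group where C7 meets C4. These two effects of the trifluoromethyl group should put the barrier above that of a comparable unsubstituted case. The forecaster reasoned that trading two pi bonds for two sigma bonds would make the step exothermic, and it assumed the trifluoromethyl group would not change that much.

The transition state in the calculation is endo, with the ester carbonyl group s-cis to the C6-C4 double bond and the reacting atoms in a ring of six atoms. What follows is electronic energy at ωB97M-V/def2-TZVP on geometries from B3LYP-D3(BJ)/def2-SVP in the gas phase, with each barrier counted from the separated molecules, wherever nothing else is named. For this saddle point the calculation gives a barrier that comes to 15.4 kcal/mol above the separated molecules, in electronic energy at ωB97M-V/def2-TZVP//B3LYP-D3(BJ)/def2-SVP in the gas phase. The blind forecast of 21.0 kcal/mol for the barrier in electronic energy above the separated molecules at ωB97M-V/def2-TZVP//B3LYP-D3(BJ)/def2-SVP in the gas phase lies 5.6 kcal/mol over the calculated value.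

How high is the same saddle point at other levels of theory? Level after level on the same structures (the saddle point and the minima on both sides, from B3LYP-D3(BJ)/def2-SVP), the barrier in electronic energy above the separated molecules in the gas phase reads 7.1 kcal/mol at B3LYP-D3(BJ)/def2-SVP, 12.3 kcal/mol at M06-2X/6-311+G(d,p), 10.4 kcal/mol at PBE0-D3(BJ)/def2-TZVP, 11.4 kcal/mol at ωB97X-D/def2-SVP and 15.4 kcal/mol at ωB97M-V/def2-TZVP. Each of these numbers can be set beside the one from the level that made the geometries. For the first pair, from B3LYP-D3(BJ)/def2-SVP to M06-2X/6-311+G(d,p)//B3LYP-D3(BJ)/def2-SVP the barrier, counted from the separated molecules, rises by 5.2 kcal/mol; both barriers are in electronic energy in the gas phase. In the second pair, from B3LYP-D3(BJ)/def2-SVP to PBE0-D3(BJ)/def2-TZVP//B3LYP-D3(BJ)/def2-SVP the barrier, counted from the separated molecules, rises by 3.3 kcal/mol; both barriers are in electronic energy in the gas phase. And for the third, from B3LYP-D3(BJ)/def2-SVP to ωB97X-D/def2-SVP//B3LYP-D3(BJ)/def2-SVP the barrier, counted from the separated molecules, rises by 4.3 kcal/mol; both barriers are in electronic energy in the gas phase.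

The step leads to the ring `N#CCOC(=O)[C@H]1CCC=C[C@H]1C(F)(F)F`. The path ends with a reaction energy of -38.4 kcal/mol between the minima at the two ends of the path, in electronic energy at ωB97M-V/def2-TZVP//B3LYP-D3(BJ)/def2-SVP in the gas phase. The geometry's own level gives a reaction energy of -35.2 kcal/mol between the minima at the two ends of the path, in electronic energy at B3LYP-D3(BJ)/def2-SVP in the gas phase. The separated molecules give a reaction energy of -46.5 kcal/mol between the separate, relaxed molecules of the two sides, in electronic energy at ωB97M-V/def2-TZVP//B3LYP-D3(BJ)/def2-SVP in the gas phase. The blind forecast of -37.0 kcal/mol for the reaction energy in electronic energy between the separate, relaxed molecules of the two sides at ωB97M-V/def2-TZVP//B3LYP-D3(BJ)/def2-SVP in the gas phase lies 9.5 kcal/mol over the calculated value.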